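The forecaster thought at once of a shift in which one sigma bond of a diene is exchanged for another while the two double bonds each move along by one position. The structures as drawn allow that reading. In the reactant `C[C@:4]([N+](=O)[O-])([CH2:8][CH:7]=[CH2:9])[CH:6]=[CH2:3]`, C4 is a quaternary carbon that bears a methyl group, a nitro group, the vinyl group made of C6 and C3, and the allyl group that starts at C8. In the product `C/[C:4]([N+](=O)[O-])=[CH:6]\[CH2:3][CH2:9][CH:7]=[CH2:8]`, C4 is joined to C6 by a double bond and still bears the methyl and the nitro group. C8-C4 breaks, and C9-C3 forms. The six reacting atoms form a ring at the transition state, and the arrangement treated here is the boat.

On the two lengths, the forecaster reasoned that the nitro group could take up whatever radical or anionic character develops at C4 as its bond to C8 stretches. It reasoned that this would push the saddle point toward a dissociative look. The breaking bond was therefore expected to be clearly the longer of the two partial bonds. On the barrier, the forecaster argued that the new double bond of the product would be conjugated with the nitro group, so that the step should release energy and the barrier should lie below that of the unsubstituted parent diene in its boat. The forecaster also assumed a penalty for the boat over the chair, so that the barrier should lie above a usual value for a substituted chair. On the position of the saddle point, the forecaster judged that the geometry would stand about midway between the two sides, and it thought that the energy released would not shift this.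

The geometry comes before any energy. The bond that breaks starts with C8-C4 measuring 1.55 Å at the reactant end of the path, and the optimised saddle point has C8-C4 measuring 2.30 Å at the transition state. On this length, the forecast of 2.30 Å for C8-C4 is exactly the calculated value and counts as a hit. The other partial bond is found with C9-C3 measuring 2.32 Å, on its way to C9-C3 measuring 1.55 Å at the product end of the path. The blind forecast of 2.15 Å for C9-C3 at the transition state is 0.17 Å shorter than the calculated value. Set side by side, C9-C3 at the transition state, 2.32 Å, and C8-C4, 2.30 Å, are about the same.

Lengths say where the atoms are; how much bonding remains between them is a separate question. For what follows, by bond order is meant the Wiberg bond order in the IAO basis, by charge the IAO charge, at B3LYP-D3(BJ)/def2-SVP. The saddle point carries a bond order of 0.32 for C8-C4 at the transition state and a bond order of 0.33 for C9-C3. Counted against the whole change of each bond, C8-C4 stands at 66% of its change in bond order, while C9-C3 stands at 34% of its change in bond order. The four bonds that only shift their order can be read in the same way: the allyl part has a bond order of 1.49 for C7-C8 and a bond order of 1.49 for C9-C7, and the part that holds C4 has a bond order of 1.38 for C4-C6 and a bond order of 1.53 for C6-C3. As a single figure for the breaking and forming bonds, the analysis yields a synchronicity of 0.68 at the transition state, and the path runs in one stage. On average the two forming and breaking bonds stand at 50% of their change in bond order at the transition state. As to where the saddle point lies between the two sides, the blind forecast that the transition state would be central holds: the saddle point is central.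

The energies remain. Throughout, energies are given in electronic energy with zero-point energy at B3LYP-D3(BJ)/def2-TZVP//B3LYP-D3(BJ)/def2-SVP in the gas phase, unless something else is named, and a barrier is counted from the reactant at its lowest located minimum. Between the two ends of the step the calculation finds a -3.0 kcal/mol reaction energy in electronic energy with zero-point energy between the separate, relaxed molecules of the two sides at B3LYP-D3(BJ)/def2-TZVP//B3LYP-D3(BJ)/def2-SVP in the gas phase. The climb to the boat saddle point comes out as a 34.0 kcal/mol barrier in electronic energy with zero-point energy above the reactant at its lowest located minimum at B3LYP-D3(BJ)/def2-TZVP//B3LYP-D3(BJ)/def2-SVP in the gas phase. For this height, the blind forecast of 34.0 kcal/mol for the barrier in electronic energy with zero-point energy above the reactant at its lowest located minimum at B3LYP-D3(BJ)/def2-TZVP//B3LYP-D3(BJ)/def2-SVP in the gas phase is exactly the calculated value and counts as a hit. For steps much like this one the more reliable ωB97M-V/def2-TZVP puts the barrier about 8 kcal/mol higher than B3LYP-D3(BJ)/def2-TZVP does.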